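Which groups sit at the reacting atoms of `C/[CH:6]=[CH:9]/[CH:4]=[CH:5]\[C:8](C(F)F)=[C:7]=O>>C[C@@H:6]1[CH:9]=[CH:4][CH:5]=[C:8](C(F)F)[C:7]1=O`? C6, at one end of the unsaturated chain, carries a methyl group and one hydrogen. C7, at the other end, is the central carbon of the ketene, double-bonded to oxygen and to C8. C8, right next to it, carries a difluoromethyl group.

What links these two ends? The chain runs through C9, C4 and C5 to C8. The C9-C6 double bond is drawn with the methyl group and C4 on opposite sides, and the C5-C4 double bond with C9 and C8 on the same side.

What kind of step is drawn? The step drawn here, read from left to right, is a six-electron ring closure of a dienylketene to a cyclohexa-2,4-dienone.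

Which bonds change? C7-C6 forms and closes a six-membered carbon ring. C7-C8 drops to a single bond, C9-C6 drops to a single bond and C5-C4 drops to a single bond. C4-C9 rises to a double bond and C8-C5 rises to a double bond.

What is new in the product? In `C[C@@H:6]1[CH:9]=[CH:4][CH:5]=[C:8](C(F)F)[C:7]1=O`, the ring holds C7 as a ketone carbon and C6 as a saturated carbon bearing the methyl group and one hydrogen.

Barriers from the reactant at its lowest located minimum, in electronic energy, in the gas phase, on geometries optimised at B3LYP-D3(BJ)/def2-SVP. This step's barrier is 11.2 kcal/mol at B3LYP/def2-SVP and 8.7 kcal/mol at B3LYP-D3(BJ)/def2-SVP: it moves by -2.5 kcal/mol. For that change the class's median is -2.0 kcal/mol over 115 steps computed alike; eight of ten lie between -3.6 kcal/mol and -1.0 kcal/mol; this step lies inside that span. The rule to carry over to a next step of this class computed alike: barrier at B3LYP/def2-SVP plus the class's median gives the barrier at B3LYP-D3(BJ)/def2-SVP, within 1.6 kcal/mol for eight of ten or more of the steps counted. Taken as it is, this step's barrier at B3LYP/def2-SVP misses the one at B3LYP-D3(BJ)/def2-SVP by 2.5 kcal/mol; with the median added it reads 9.2 kcal/mol and misses by 0.5 kcal/mol: within the allowance. This step belongs to the 115 steps counted.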